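Bonds first, straight off the step: `[Au+:1]<-1(<-[C:5](#[C:7]1C)c1c(-c2cnc3nc(nc(c3c2)C)N)cnc([O:3]C)c1[NH2:6])<-[P:4](C(C)(C)C)(c1c(cccc1)-c1ccccc1)C(C)(C)C>>[Au:1](<-[P:4](C(C)(C)C)(c1ccccc1-c1ccccc1)C(C)(C)C)[C:5]1c2c(c([O:3]C)ncc2-c2cc3c(nc(N)nc3C)nc2)[NH2+:6][C:7]=1C`

By the drawing, C7-N6 forms, and Au1-C7 breaks. The structures and energies were obtained with a neural network potential named OrbMol v2. On the metal, Au1 holds the alkyne C5-C7 side-on and is bonded to P4. The step is the closure of a five-membered ring by a neighbouring heteroatom on a gold-bound alkyne. The ligands on Au1 at the start include a biphenylyl di-tert-butylphosphine. C5 carries the pyridine ring, C7 carries a methyl group, and N6 is an amino nitrogen on the ring carbon next to the one bearing C5, with H6 as one of its hydrogens. The methoxy oxygen O3 sits on the next ring carbon along. The whole holds one positive charge in all, and the counterion was left out.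

The forecaster was given the structures, the type of step, the method and a remark on the start, but no number. The forecaster took the biaryl phosphine for a strong donor holding a linear cationic gold centre on the alkyne, with its tert-butyl groups and biphenyl wall sitting away from the ring-forming site, and thought its main job was to make the gold less electrophilic and weaken activation of the alkyne a little. It rated N6 a poor nucleophile, its lone pair being delocalised into an electron-poor pyridine ring that also carries the methoxy group. It judged that reaching C7 across a nearly linear alkyne was costly in bending and that gold had to slip toward C5 to sit opposite the incoming nitrogen, while the methyl on C7 added a little hindrance but helped carry positive charge as gold departed. It reasoned that trading a pi bond for a carbon-nitrogen sigma bond and a strong gold-vinyl bond was favourable, yet that the product nitrogen became a nonaromatic ammonium centre, the gas phase offered nothing to stabilise that localised charge, and the contact from N6 to the methoxy oxygen gave only small relief. The forecaster therefore settled on a step near thermoneutral, a touch uphill, with a middling barrier. From a balanced step with a weak nucleophile it expected a fairly late saddle point, with the new bond between C7 and N6 well along and the bond from gold to C7 well stretched.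

Now the calculation. OrbMol v2 was fitted to ωB97M-V/def2-TZVPD; a small network taught at that level on similar steps corrected its electronic energies. The electronic energies hold no zero-point energy. The measure is gas-phase electronic energy, from the starting minimum, if nothing else is said. The step needs a climb of 15.1 kcal/mol in electronic energy to the saddle point. One starting conformer stands behind the barrier. The calculation also gives a free energy barrier of 14.9 kcal/mol at 298 K and one atmosphere (low modes treated after Grimme). The thermal terms were taken from the potential without the correction. On the barrier in electronic energy the forecaster said 18.0 kcal/mol, which is 2.9 kcal/mol too high. The second minimum sits 3.5 kcal/mol below the first in electronic energy. That leaves 18.6 kcal/mol in electronic energy for the reverse step. In free energy at 298 K, end minus start is 0.0 kcal/mol. The guess for the end minus the start in electronic energy, 2.0 kcal/mol, came out 5.5 kcal/mol too high. C7-N6 passes from 2.28 Å at the top to 1.52 Å at the finish; the forecast of 1.90 Å for C7-N6 in the transition structure came out 0.38 Å too short. Au1-C7 runs from 2.31 Å through 2.69 Å at the top to 3.03 Å; the guess of 2.80 Å for Au1-C7 at the transition state proved 0.11 Å too long. At the outset Au1-C5 is 2.29 Å, at the top 2.13 Å, at the finish 2.07 Å, and C5-C7 is 1.22 Å at the outset, 1.26 Å at the top and 1.34 Å at the finish. The angle Au1-C5-C7 is 76° at the outset, 102° at the top and 124° at the finish. Au1-P4 measures 2.35 Å at the top, against 2.33 Å at the outset and 2.36 Å at the finish, and at the top the angle P4-Au1-C5 is 175°, at the finish 173°. The contact H6···O3 moves from 2.3 Å through 2.7 Å at the top to 2.9 Å.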